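`C[c:8]1[n:6][n:3][n:4](-c2cccc(-c3ccccn3)c2)[n:5]1`

Take the ring of the reactant and ask what sits on each of its atoms. It is a five-membered ring of one carbon and four nitrogens. C8 carries a methyl group. N4 carries a benzene ring, and that ring bears a pyridine ring in turn. N5 stands between these two substituted atoms, bonded to both C8 and N4. On the other side of the ring, N6 is bonded to C8 and N3 is bonded to N4, and neither N6 nor N3 carries a substituent.

Here is the step as drawn: `C[c:8]1[n:6][n:3][n:4](-c2cccc(-c3ccccn3)c2)[n:5]1>>C[C:8]#[N+:5][N-:4]c1cccc(-c2ccccn2)c1.[N:6]#[N:3]`. What has to happen for N3 and N6 to leave as a molecule of their own? Two bonds break, C8-N6 and N4-N3. N3 and N6 leave joined by a triple bond, and what stays behind is `C[C:8]#[N+:5][N-:4]c1cccc(-c2ccccn2)c1`, an open chain in which C8 and N5 are drawn with a triple bond, N5 carries a formal positive charge and N4 a formal negative one. The step drawn here, read from left to right, is a loss of dinitrogen from a 2,5-disubstituted tetrazole to a nitrile imine.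

The saddle point and the minima on both sides were optimised at B3LYP-D3(BJ)/def2-SVP, and each other level you meet today is a single point on those geometries. So you have open questions. How high is this saddle point above the tetrazole? What does each single point give for that barrier? And where do the products lie?

One convention comes ahead of the energies: barriers are counted from the reactant at its lowest located minimum; unless something else is named they are given in electronic energy, in the gas phase, at B3LYP-D3(BJ)/def2-SVP. Start with the level of the geometries, where the step has a barrier in electronic energy above the reactant at its lowest located minimum at B3LYP-D3(BJ)/def2-SVP in the gas phase that comes to 39.5 kcal/mol. What does the next single point give? You get a barrier in electronic energy above the reactant at its lowest located minimum at M06-2X/6-311+G(d,p)//B3LYP-D3(BJ)/def2-SVP in the gas phase that comes to 45.2 kcal/mol. And the remaining one? There the loss of dinitrogen has a barrier in electronic energy above the reactant at its lowest located minimum at ωB97M-V/def2-TZVP//B3LYP-D3(BJ)/def2-SVP in the gas phase that comes to 47.0 kcal/mol.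

Now turn to the other end of the path, with the tetrazole on one side and the two products on the other. Here you start with a reaction energy in electronic energy between the separate, relaxed molecules of the two sides at B3LYP-D3(BJ)/def2-SVP in the gas phase that comes to 21.6 kcal/mol. The next single point gives a reaction energy in electronic energy between the separate, relaxed molecules of the two sides at M06-2X/6-311+G(d,p)//B3LYP-D3(BJ)/def2-SVP in the gas phase that comes to 19.5 kcal/mol. The remaining one gives a reaction energy in electronic energy between the separate, relaxed molecules of the two sides at ωB97M-V/def2-TZVP//B3LYP-D3(BJ)/def2-SVP in the gas phase that comes to 22.3 kcal/mol.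

Back to the saddle point, then: how far does each single point lie from the level of the geometries? Take them in the order you have just used. Set against B3LYP-D3(BJ)/def2-SVP, M06-2X/6-311+G(d,p)//B3LYP-D3(BJ)/def2-SVP raises the barrier, counted from the reactant at its lowest located minimum, by 5.7 kcal/mol, both in electronic energy in the gas phase. And the other one? Set against B3LYP-D3(BJ)/def2-SVP, ωB97M-V/def2-TZVP//B3LYP-D3(BJ)/def2-SVP raises the barrier, counted from the reactant at its lowest located minimum, by 7.5 kcal/mol, both in electronic energy in the gas phase.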